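I start with the drawing: `CN(C)/[CH:7]=[CH:2]/[CH:6]=[CH2:5].CO/[CH:9]=[CH:4]/C#N>>CO[C@@H:9]1[C@H:7](N(C)C)[CH:2]=[CH:6][CH2:5][C@H:4]1C#N`. On the chain of four carbons a dimethylamino group sits on C7, and C5 at the opposite end is a bare methylene. On the other molecule a methoxy group sits on C9 and a cyano group on C4. Now I pair the ends. C5-C4 forms. C7-C9 forms. C6-C2 rises to a double bond. C5-C6 drops to a single bond. C2-C7 drops to a single bond. C4-C9 drops to a single bond. A ring of six atoms closes in the product. As drawn, from left to right, this step is a Diels-Alder reaction. The saddle point I take is the exo one, with the cyano group as the reference group.

How high is the climb to that saddle point? From which starting point do I count it? What becomes of the number at other levels, and in a continuum medium? I fix my convention now. Unless something else is named, barriers are counted from the separated molecules and given in electronic energy, in the gas phase, at ωB97M-V/def2-TZVP//B3LYP-D3(BJ)/def2-SVP. That saddle point stands at a 28.5 kcal/mol barrier above the separated molecules, in electronic energy at ωB97M-V/def2-TZVP//B3LYP-D3(BJ)/def2-SVP in the gas phase.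

Next, the starting point. The two molecules also form a complex, a minimum at the reactant end of the path. I count from there now. The same saddle point stands at a 34.0 kcal/mol barrier above the complex of the two partners, in electronic energy at ωB97M-V/def2-TZVP//B3LYP-D3(BJ)/def2-SVP in the gas phase. How far apart do the two zeros lie on the level of the geometry? Counted from the complex of the two partners the barrier in electronic energy at B3LYP-D3(BJ)/def2-SVP in the gas phase is 7.2 kcal/mol higher than counted from the separated molecules. The depth of the complex is no sharp number here: in a double-zeta basis close partners borrow each other's basis functions, and that lowers both the complex and the transition state by a few kcal/mol against the separated molecules. I note that and move on.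

Now the level. I leave every structure alone and change the method only. With the saddle point and the minima on both sides kept as optimised at B3LYP-D3(BJ)/def2-SVP, the barrier in electronic energy above the separated molecules in the gas phase comes to 22.7 kcal/mol at B3LYP-D3(BJ)/def2-SVP, 34.1 kcal/mol at B3LYP/6-31G(d), 25.6 kcal/mol at M06-2X/6-311+G(d,p), 23.7 kcal/mol at PBE0-D3(BJ)/def2-TZVP and 28.5 kcal/mol at ωB97M-V/def2-TZVP. I take two of these against the geometry's own level. From B3LYP-D3(BJ)/def2-SVP to B3LYP/6-31G(d)//B3LYP-D3(BJ)/def2-SVP the barrier, counted from the separated molecules, rises by 11.4 kcal/mol; both barriers are in electronic energy in the gas phase. Then the second case. From B3LYP-D3(BJ)/def2-SVP to M06-2X/6-311+G(d,p)//B3LYP-D3(BJ)/def2-SVP the barrier, counted from the separated molecules, rises by 2.9 kcal/mol; both barriers are in electronic energy in the gas phase.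

The continuum media come last. I begin with the first solvent. Going from the gas phase to a conductor-like polarizable continuum model of toluene at B3LYP-D3(BJ)/def2-SVP, in electronic energy, raises the barrier, counted from the separated molecules, by 1.3 kcal/mol. I switch the model and keep the solvent. Going from the gas phase to the SMD (solvation model based on density) continuum model of toluene at B3LYP-D3(BJ)/def2-SVP, in electronic energy, raises the barrier, counted from the separated molecules, by 2.0 kcal/mol. Then I turn to the second solvent. Going from the gas phase to a conductor-like polarizable continuum model of acetonitrile at B3LYP-D3(BJ)/def2-SVP, in electronic energy, raises the barrier, counted from the separated molecules, by 2.5 kcal/mol. Again I switch the model. Going from the gas phase to the SMD (solvation model based on density) continuum model of acetonitrile at B3LYP-D3(BJ)/def2-SVP, in electronic energy, raises the barrier, counted from the separated molecules, by 2.8 kcal/mol.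

Where does the step lead? The step shows a reaction energy of -14.2 kcal/mol between the minima at the two ends of the path, in electronic energy at B3LYP-D3(BJ)/def2-SVP in the gas phase. The step has a reaction energy of -20.8 kcal/mol between the minima at the two ends of the path, in electronic energy at ωB97M-V/def2-TZVP//B3LYP-D3(BJ)/def2-SVP in the gas phase.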